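What barrier does this step have at each of four levels of theory, and how far does the number differ from level to level?

In `CC(=O)c1ccc([C:1](=[O:8])[CH:9]=[C:5]=[O:6])cc1.[CH:4]#[CH:7]>>CC(=O)c1ccc(-[c:1]2[o:8][cH:4][cH:7][c:5](=[O:6])[cH:9]2)cc1`, the molecule on the left carries on C1 a benzene ring with an acetyl group, and C1 is doubly bonded to O8. Next to C1 stands C9, which bears one hydrogen and is doubly bonded to C5, and C5 is doubly bonded to O6. The partner carries one hydrogen on each of C4 and C7, and these two carbons are joined by a triple bond.

As drawn, from left to right, this step is a [4+2] cycloaddition of an alpha-oxoketene with an alkyne to a 4H-pyran-4-one.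

Comparing the two sides, O8-C4 and C5-C7 are new bonds. O8-C1 drops to a single bond, C1-C9 rises to a double bond, C9-C5 drops to a single bond and C4-C7 drops to a double bond. The product on the right holds a six-membered ring with one ring oxygen, and the benzene ring stays on the ring carbon next to that oxygen.

How high is the barrier of this step? What is its reaction energy? And how far do these numbers differ at other levels?

The saddle point and the minima on both sides were optimised at B3LYP-D3(BJ)/def2-SVP, and every other level here is a single point on those geometries. What follows is electronic energy at B3LYP-D3(BJ)/def2-SVP in the gas phase wherever nothing else is named, with each barrier counted from the separated molecules.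

The step has a 14.6 kcal/mol barrier in electronic energy above the separated molecules at B3LYP-D3(BJ)/def2-SVP in the gas phase. It comes with a reaction energy in electronic energy between the separate, relaxed molecules of the two sides at B3LYP-D3(BJ)/def2-SVP in the gas phase that comes to -64.5 kcal/mol.

Next the dispersion term is left out, on the same basis set. The calculation gives a 19.3 kcal/mol barrier in electronic energy above the separated molecules at B3LYP/def2-SVP//B3LYP-D3(BJ)/def2-SVP in the gas phase, along with a reaction energy in electronic energy between the separate, relaxed molecules of the two sides at B3LYP/def2-SVP//B3LYP-D3(BJ)/def2-SVP in the gas phase that comes to -59.8 kcal/mol. At B3LYP-D3(BJ)/def2-SVP, in electronic energy, the D3(BJ) dispersion term lowers the barrier, counted from the separated molecules, by 4.7 kcal/mol.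

A change of basis set comes next. The step now has a 17.3 kcal/mol barrier in electronic energy above the separated molecules at B3LYP/6-31G(d)//B3LYP-D3(BJ)/def2-SVP in the gas phase, and it comes with a reaction energy in electronic energy between the separate, relaxed molecules of the two sides at B3LYP/6-31G(d)//B3LYP-D3(BJ)/def2-SVP in the gas phase that comes to -61.5 kcal/mol. In electronic energy in the gas phase, the change from B3LYP-D3(BJ)/def2-SVP to B3LYP/6-31G(d)//B3LYP-D3(BJ)/def2-SVP raises the barrier, counted from the separated molecules, by 2.8 kcal/mol.

The last level keeps that basis set and changes the functional. On the same geometries, the step has a 19.3 kcal/mol barrier in electronic energy above the separated molecules at M06-2X/6-31G(d)//B3LYP-D3(BJ)/def2-SVP in the gas phase, along with a reaction energy in electronic energy between the separate, relaxed molecules of the two sides at M06-2X/6-31G(d)//B3LYP-D3(BJ)/def2-SVP in the gas phase that comes to -65.3 kcal/mol. In electronic energy in the gas phase, the change from B3LYP-D3(BJ)/def2-SVP to M06-2X/6-31G(d)//B3LYP-D3(BJ)/def2-SVP raises the barrier, counted from the separated molecules, by 4.8 kcal/mol. Outside that comparison, ωB97M-V/def2-TZVP, which benchmarks usually find more accurate, gives this step a barrier of 22.5 kcal/mol and a reaction energy of -57.1 kcal/mol on the same geometries.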